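`Clc1ccc([N:1]=[N+:4]=[N-:6])cc1.C1CC1[C:8]#[CH:7]`

Five atoms, N1, N4, N6, C7 and C8, make up the ring in which the bonds change, and the reaction as drawn labels them: `Clc1ccc([N:1]=[N+:4]=[N-:6])cc1.C1CC1[C:8]#[CH:7]>>Clc1ccc(-[n:1]2[n:4][n:6][cH:7][c:8]2C2CC2)cc1`. As drawn, from left to right, this step is a 1,3-dipolar cycloaddition of an azide to an alkyne. N1 carries the chlorinated benzene ring, C8 the cyclopropyl group and C7 its hydrogen. Two bonds form, N1-C8 and N6-C7.

How high is the saddle point between these two ends? Before accepting any figure, a sceptic asks what exactly is being quoted: which kind of energy, and counted from which zero? Unless something else is named, barriers are counted from the separated molecules and given in electronic energy, in the gas phase, at ωB97M-V/def2-TZVP//B3LYP-D3(BJ)/def2-SVP. The calculation gives a barrier of 19.2 kcal/mol above the separated molecules, in electronic energy at ωB97M-V/def2-TZVP//B3LYP-D3(BJ)/def2-SVP in the gas phase.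

Does that figure survive the step to vibrating molecules? With zero-point energy included, the step shows a barrier of 19.8 kcal/mol above the separated molecules, in electronic energy with zero-point energy at ωB97M-V/def2-TZVP//B3LYP-D3(BJ)/def2-SVP in the gas phase. The next term needs a definition. The enthalpy of activation is the heat that must go in, at constant pressure, to carry the starting molecules to the transition state. For enthalpy, the step shows a barrier of 19.5 kcal/mol above the separated molecules, in enthalpy at ωB97M-V/def2-TZVP//B3LYP-D3(BJ)/def2-SVP in the gas phase.

What happens once free energy is the measure? The harmonic treatment yields a barrier of 31.8 kcal/mol above the separated molecules, in free energy (harmonic, 1 atm) at ωB97M-V/def2-TZVP//B3LYP-D3(BJ)/def2-SVP in the gas phase. What do the low modes contribute? Handled after Grimme, they bring a barrier of 33.0 kcal/mol above the separated molecules, in free energy (low modes after Grimme, 1 atm) at ωB97M-V/def2-TZVP//B3LYP-D3(BJ)/def2-SVP in the gas phase. The standard state is still open. A change of standard state brings a barrier of 29.9 kcal/mol above the separated molecules, in free energy (harmonic, 1 M) at ωB97M-V/def2-TZVP//B3LYP-D3(BJ)/def2-SVP in the gas phase. Made with the Grimme treatment, the same change brings a barrier of 31.1 kcal/mol above the separated molecules, in free energy (low modes after Grimme, 1 M) at ωB97M-V/def2-TZVP//B3LYP-D3(BJ)/def2-SVP in the gas phase.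

From where should the count begin? Each figure so far starts at the separated molecules. The two partners also form a complex, a minimum of its own at the reactant end of the path. Counted from that complex, the electronic energy shows a barrier of 24.8 kcal/mol above the complex of the two partners, in electronic energy at ωB97M-V/def2-TZVP//B3LYP-D3(BJ)/def2-SVP in the gas phase. From the same complex, the free energy with low modes after Grimme comes to a barrier of 26.5 kcal/mol above the complex of the two partners, in free energy (low modes after Grimme, 1 atm) at ωB97M-V/def2-TZVP//B3LYP-D3(BJ)/def2-SVP in the gas phase. How far apart do the two zeros lie at the level used for the geometries? Counted from the complex of the two partners the barrier in electronic energy at B3LYP-D3(BJ)/def2-SVP in the gas phase is 7.0 kcal/mol higher than counted from the separated molecules. The depth of the complex is no sharp number here: in a double-zeta basis close partners borrow each other's basis functions, and that lowers both the complex and the transition state by a few kcal/mol against the separated molecules.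

Where does the step lead? The path shows a reaction energy that comes to -63.6 kcal/mol between the minima at the two ends of the path, in electronic energy at B3LYP-D3(BJ)/def2-SVP in the gas phase. The step has a reaction energy that comes to -65.9 kcal/mol between the minima at the two ends of the path, in electronic energy at ωB97M-V/def2-TZVP//B3LYP-D3(BJ)/def2-SVP in the gas phase.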